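`[CH:4]#[N+:3][NH-:5].C/[CH:9]=[N:6]/c1ccc([N+](=O)[O-])cc1`

Which atoms close the ring in this step, and how should I read its reaction energy?

The ring in which the bonds change has five atoms, C4, N3, N5, C9 and N6, and you can find all of them in the reaction as drawn: `[CH:4]#[N+:3][NH-:5].C/[CH:9]=[N:6]/c1ccc([N+](=O)[O-])cc1>>C[C@H:9]1[NH:5][N:3]=[CH:4][N:6]1c1ccc([N+](=O)[O-])cc1`.

The step drawn here, read from left to right, is a 1,3-dipolar cycloaddition of a nitrile imine to an imine.

The nitrile imine is a chain of three atoms, C4, N3 and N5, with a triple bond C4-N3, a formal positive charge on N3 and a formal negative charge on N5. C4 and N5 each bear one hydrogen. The imine has its double bond between C9 and N6; a methyl group and one hydrogen sit on C9, and a para-nitrophenyl group sits on N6.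

On the right stands one molecule, a ring of three nitrogen atoms and two carbon atoms. Two bonds form: C4-N6 joins the carbon end of the chain to the imine nitrogen, and N5-C9 joins the nitrogen end of the chain to the imine carbon. Neither molecule gives up an atom, and no link between two atoms is gone. What is gone is one bond of the triple bond and the second bond of the imine: C4-N3 is drawn double in the ring, and N6-C9 drops to a single bond. The formal charges on N3 and N5 are gone as well. C9 is a stereocentre in the ring, drawn with one configuration.

For both reaction energies the reactant side's energy is taken off the product side's: a difference between the separate, relaxed molecules of the two sides; everything here is at B3LYP-D3(BJ)/def2-SVP in the gas phase, the geometries and harmonic frequencies too; the class is one in which two molecules become one. This step's reaction energy: -61.0 kcal/mol in electronic energy, -54.6 kcal/mol with zero-point energy; the correction is +6.4 kcal/mol. Every vibration keeps some energy even at absolute zero, its zero-point energy; two molecules end as one, so free motion has turned into further vibrations, and the product side holds more zero-point energy. Leaving the class aside and counting all 22,029 computed steps in which two molecules become one, none larger than 28 non-hydrogen atoms, the median of the corrections is +4.5 kcal/mol and four in five fall between +3.4 kcal/mol and +5.6 kcal/mol; without a class to go by, the estimate is the electronic reaction energy plus 4.5 kcal/mol, give or take 1.1 kcal/mol. That count is mostly of cycloadditions, though, and a whole class of any kind can lie outside its margin. +5.3 kcal/mol is the median correction of 49 counted steps of this one class; four in five of them lie from +4.6 kcal/mol to +6.3 kcal/mol; the step told here stands over that range. Knowing the class sharpens the estimate: add 5.3 kcal/mol to the electronic reaction energy of a further step to reach the one with zero-point energy, margin 1.0 kcal/mol (how far that range reaches from its median); both margins are on the correction between the two kinds of energy, neither on the level's own error. On this step the coarser rule gives -56.5 kcal/mol against -54.6 kcal/mol computed: 1.9 kcal/mol apart, outside the coarser rule's margin of 1.1 kcal/mol. The class's rule yields -61.0 kcal/mol plus 5.3 kcal/mol, that is -55.7 kcal/mol, and leaves 1.1 kcal/mol to the computed -54.6 kcal/mol: outside the class's margin of 1.0 kcal/mol; here the class's rule comes nearer.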